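Which bonds have to be made and broken in `CS/[C:4](=[CH:1]/C)[O:8][B:3](C)C.C[CH:2]=[O:6]>>CS[C:4]([C@@H:1](C)[C@@H:2](C)[O:6][B:3](C)C)=[O:8]`, and what stands on each side of this step?

C1-C2 and B3-O6 are the bonds to make, and O8-B3 is the bond to break.

As drawn, from left to right, this step is an aldol addition of a boron enolate to an aldehyde over a ring of six in which boron passes from the enolate's oxygen to the aldehyde's.

Two molecules stand on the left. The enolate `C/[CH:1]=[C:4](\[O:8][B:3](C)C)SC` has a carbon-carbon double bond between C1 and C4. C4 carries a methylsulfanyl group and O8, while C1 carries a methyl group and a hydrogen. As drawn, that methyl group lies on the same side of the double bond as O8 and across from the sulfur. B3 is bonded to O8 and to two methyl groups. The aldehyde `C[CH:2]=[O:6]` has a double bond between C2 and O6, and C2 carries a methyl group and a hydrogen.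

One molecule stands on the right, `CS[C:4](=[O:8])[C@@H:1](C)[C@@H:2](C)[O:6][B:3](C)C`. C1-C4 drops to a single bond, C4-O8 rises to a double bond, and O6-C2 drops to a single bond. C4 is now the carbonyl carbon of a thioester. C1 and C2 each carry a methyl group and a hydrogen, and each is a stereocentre with its configuration drawn. O6 is bonded to C2 and to B3, which has its two methyl groups.

The geometries come from B3LYP-D3(BJ)/def2-SVP and stay the same at both levels; reaction energies are differences between the separate, relaxed molecules of the two sides; all energies are electronic energies in the gas phase.

This step's reaction energy reads -30.9 kcal/mol at B3LYP/def2-SVP and -39.1 kcal/mol at B3LYP-D3(BJ)/def2-SVP: a shift of -8.2 kcal/mol.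

For this class (54 counted steps), the shift has a median of -5.6 kcal/mol, eight of ten from -7.0 kcal/mol to -2.9 kcal/mol; this step, one of those counted, lies under that span.

For a further step of this class, take 5.6 kcal/mol off its reaction energy at B3LYP/def2-SVP to estimate the one at B3LYP-D3(BJ)/def2-SVP, give or take 2.7 kcal/mol, as far as that span reaches from the median; such a margin covers the move from one level to the other and says nothing of the error left at the second.

For this step the rule yields -30.9 kcal/mol less 5.6 kcal/mol, that is -36.5 kcal/mol; the calculation at B3LYP-D3(BJ)/def2-SVP has -39.1 kcal/mol; the difference, 2.6 kcal/mol, is inside the margin; since the margin is the span's longer side, a step beyond the end nearer the median can still lie inside it.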